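`COC(=O)[C:9](C#N)=[N+:7]=[N-:3].Cl[C:2]#[CH:8]`

Start with the bonds to be made and reworked, C9-C8, N3-C2, C9-N7 and C8-C2, all labelled in this drawing: `COC(=O)[C:9](C#N)=[N+:7]=[N-:3].Cl[C:2]#[CH:8]>>COC(=O)[C@@:9]1(C#N)[N:7]=[N:3][C:2](Cl)=[CH:8]1`.

As drawn, from left to right, this step is a 1,3-dipolar cycloaddition of a diazo compound to an alkyne.

On the left stand two molecules. The diazo compound has its diazo carbon C9 joined to N7, and N7 joined to the end nitrogen N3, with a formal plus charge on N7 and a formal minus charge on N3. C9 also carries a methyl ester group and a cyano group. The alkyne is a two-carbon molecule: C2 carries a chlorine, C8 carries a hydrogen, and C8-C2 is drawn as a triple bond. On the right stands one neutral molecule, a five-membered ring with two neighbouring nitrogens. Two bonds form: C9-C8 joins the diazo carbon to the hydrogen-bearing end of the alkyne, and N3-C2 joins the end nitrogen to the chlorine-bearing end. C9-N7 drops to a single bond, and C8-C2 is drawn as a double bond on the product side. No bond of either reactant is gone. The formal charges on N7 and N3 are gone. C9, now a ring carbon, is a stereocentre, drawn as one of its two mirror forms.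

Both reaction energies are taken between the separate, relaxed molecules of the two sides, the reactant side's energy being taken off the product side's; the class is one in which two molecules become one; the geometries, the harmonic frequencies and the energies all come from one level, B3LYP-D3(BJ)/def2-SVP in the gas phase. This step's reaction energy: -42.5 kcal/mol in electronic energy, -39.2 kcal/mol with zero-point energy; the correction is +3.3 kcal/mol. Joining two molecules into one turns part of their free motion into vibrations; each vibration holds zero-point energy even at absolute zero, and the product side carries more of that energy. Taking every class together, over 22,029 computed steps in which two molecules become one, none larger than 28 non-hydrogen atoms, the median of the corrections is +4.5 kcal/mol and four in five fall between +3.4 kcal/mol and +5.6 kcal/mol; without a class to go by, the estimate is the electronic reaction energy plus 4.5 kcal/mol, give or take 1.1 kcal/mol. That margin comes from the classes counted, most of them cycloadditions, and holds less often outside them. The 479 steps counted for this class have their median correction at +4.5 kcal/mol, and four in five of the corrections lie between +3.7 kcal/mol and +5.4 kcal/mol; the step told here stands under that range. The class's rule gives a further step's reaction energy with zero-point energy as its electronic reaction energy plus 4.5 kcal/mol, give or take 0.9 kcal/mol, as far as that range reaches from the median; the margins told here describe the correction's spread, not the reaction energy's accuracy. The coarser rule, worked on this step, gives -38.0 kcal/mol where the calculation has -39.2 kcal/mol: 1.2 kcal/mol apart, outside the coarser rule's margin of 1.1 kcal/mol. Worked with the class's median, -42.5 kcal/mol plus 4.5 kcal/mol comes to -38.0 kcal/mol, 1.2 kcal/mol from the computed -39.2 kcal/mol, outside the class's margin of 0.9 kcal/mol; on this step neither rule is the closer.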